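`CC/[N:3]=[C:5](\C)[N:2](c1ccco1)[C:1](C)=O>>CC[N:3](/[C:5](C)=[N:2]/c1ccco1)[C:1](C)=O`

`CC/[N:3]=[C:5](\C)[N:2](CC(=O)OC)[C:1](C)=O>>CC[N:3](/[C:5](C)=[N:2]/CC(=O)OC)[C:1](C)=O`

Read from left to right, both reactions drawn here are of one class: each is a 1,3-shift of an acyl group between the two nitrogens of an amidine.

Only one thing differs between the two starting materials: the group on N2, which is 2-furyl in the 2-furyl member and (methoxycarbonyl)methyl in the (methoxycarbonyl)methyl member. The 2-furyl group is a five-membered ring of four carbons and one oxygen, attached through the ring carbon next to that oxygen. The (methoxycarbonyl)methyl group is a methylene end carrying a methyl ester. The rest of the molecule is shared. Each starting material is an amidine: C5 carries a methyl group, N3 is the imine nitrogen with an ethyl group, and N2 holds an acetyl group through its carbonyl carbon C1. In both members C1-N3 forms and C1-N2 breaks, so the acetyl group ends up on N3. In the same step N2-C5 rises to a double bond and C5-N3 drops to a single bond. The varied group sits directly on N2, an atom that loses its bond to C1, and it stays on that atom. Each product is again an amidine: N3 holds the ethyl and acetyl groups, and N2 is now the imine nitrogen, bearing the 2-furyl or (methoxycarbonyl)methyl group.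

The two barriers have one kind of zero: the reactant at its lowest located minimum; both kinds of energy rest on the geometries computed at B3LYP-D3(BJ)/def2-SVP, and the harmonic frequencies are computed there too; the numbers compared are barriers at B3LYP-D3(BJ)/def2-SVP in the gas phase; a gap is called only where it is larger than 1.0 kcal/mol; the free energies are for 298.15 K, each molecule taken as an ideal gas at 1 atm.

In electronic energy the barrier is 24.4 kcal/mol for the 2-furyl member and 30.0 kcal/mol for the (methoxycarbonyl)methyl member; the gap is 5.6 kcal/mol, and the lower barrier is the 2-furyl member's.

For the 2-furyl member the barrier in free energy is 23.1 kcal/mol, for the (methoxycarbonyl)methyl member it is 28.2 kcal/mol: the two lie 5.1 kcal/mol apart, and the 2-furyl member has the lower barrier.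

The 2-furyl member's barrier moves by -1.3 kcal/mol from electronic energy to free energy, the (methoxycarbonyl)methyl member's by -1.8 kcal/mol: the gap (the (methoxycarbonyl)methyl member's barrier less the 2-furyl member's) goes from +5.6 kcal/mol to +5.1 kcal/mol and so moves by 0.5 kcal/mol.

Taking the counted pairs of the class together, 71 pairs of 64 reactions, 1.5 kcal/mol is the median size of a barrier's move and 0.6 kcal/mol that of a gap's; eight of ten gaps move by 0.9 kcal/mol or less; among the 50 pairs with a called gap in electronic energy the order is the same in free energy for 47, the other way round for none and too close to call for 3; this pair is one of those counted.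

Turning to a further pair of the class, the estimate of the gap in free energy is the gap in electronic energy, to within 0.9 kcal/mol in eight cases of ten; the barriers themselves move at least twice as far: 1.5 kcal/mol in the median against 0.6 kcal/mol; these numbers leave aside how near the harmonic treatment comes to the truth.

This pair's own move of the gap, 0.5 kcal/mol, lies within the 0.9 kcal/mol of eight in ten; and the order stands: the lower barrier is the 2-furyl member's in electronic energy and in free energy.

How often such an estimate holds was counted on some computed cases of the class; for further cases it may hold less often.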